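`FC(F)(F)[C:3]#[N+:2][O-:9].CCN(C)[C:8]#[N:4]`

C3-N4 and O9-C8 are the two bonds that have to be made in `FC(F)(F)[C:3]#[N+:2][O-:9].CCN(C)[C:8]#[N:4]>>CCN(C)[c:8]1[o:9][n:2][c:3](C(F)(F)F)[n:4]1`.

The step drawn here, read from left to right, is a 1,3-dipolar cycloaddition of a nitrile oxide to a nitrile.

What is each molecule? The nitrile oxide holds a chain of three labelled atoms, C3, N2 and O9. C3 is triple-bonded to N2, N2 bears the formal positive charge, and O9, bonded to N2, bears the formal negative charge. Beyond the chain, C3 carries a trifluoromethyl group, and O9 carries nothing.

What does the nitrile partner bring? It has two labelled atoms, C8 triple-bonded to N4. C8 also carries an amino nitrogen, and that nitrogen bears one ethyl and one methyl group. It stands outside the bonds that change. N4 carries nothing beyond C8.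

Which atoms are joined? The carbon end of the nitrile oxide, C3, is joined to N4 of the nitrile, so C3-N4 is a new bond. The oxygen end, O9, is joined to C8, so O9-C8 is a new bond.

What becomes of the bonds already there? C3-N2 drops from a triple to a double bond, and N4-C8 drops from a triple to a double bond, as the product is drawn. N2-O9 is drawn as a single bond on both sides. No atom leaves either molecule.

What do the reacting atoms form at the saddle point? There C3, N2, O9, C8 and N4 form a ring of five atoms.

What is new in the product? It has a ring of five atoms, made up of one oxygen, two nitrogens and two carbons, and that ring bears no formal charges. The trifluoromethyl group stands on C3 and the amino nitrogen on C8.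

On geometries from B3LYP-D3(BJ)/def2-SVP throughout: electronic energies in the gas phase, with barriers from the separated molecules.

Between M06-2X/def2-TZVP and ωB97M-V/def2-TZVP this step's barrier moves by -1.5 kcal/mol: from 12.4 kcal/mol to 10.9 kcal/mol.

The 32 steps of its class computed alike show -2.9 kcal/mol in the median for that change, eight of ten between -3.2 kcal/mol and -2.4 kcal/mol: this step lies over the upper end of that span.

For a next step of this class computed alike: add the class's median to the barrier at M06-2X/def2-TZVP and allow for 0.5 kcal/mol: in eight of ten or more of these steps the sum lay that near the barrier at ωB97M-V/def2-TZVP.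

For this step the sum is 9.5 kcal/mol and the barrier at ωB97M-V/def2-TZVP 10.9 kcal/mol: 1.4 kcal/mol apart, outside the allowance; without the median added the miss is 1.5 kcal/mol; this step is itself among the 32 steps counted.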